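Every bond and every atom label stay the same on both sides of this step, and start and end share one drawing: `C1([S:9](=O)(=O)[N:8]2[CH2:1][CH2:4][N:2]([CH2:7][CH2:6]2)[C:5](=S)[S:3]Cc2ccc(cc2)[N+]([O-])=O)CC1`. What happens here is a piperazine ring moving out of its chair. The moving ring runs C4-C1-N8-C6-C7-N2, and the bond between N2 and C4 completes it. The origin of both energies and geometries is a neural network potential named OrbMol v2. The ring holds two nitrogens facing each other across it: C4 and C7 flank N2, while C1 and C6 flank N8. All four carbons are methylene groups. Outside the ring, N2 carries C5, a thiocarbonyl carbon that also bears S3. From S3 a methylene bridge leads to a benzene ring with a nitro group at the opposite ring position. N8 carries S9, the sulfur of a sulfonyl group that also holds a cyclopropyl ring. The drawing leaves several matters open. Which forms does the ring take at the two ends of the step? Where does the sulfonyl group stand on the ring? Does N8 change its shape along the way? Do the three bonds at N2 stay in one plane? Does the thiocarbonyl unit turn about C5-N2? What does the step cost? From the chair the ring moves to a boat-like form. In the chair, S9 on N8 is equatorial. The sum of the three bond angles at N8 reads 341° at the transition state, against about 340° in the chair and about 350° in the boat-like form. In the chair the angle sum at N2 is about 360°, at the saddle point 360°, in the boat-like form about 360°. The twist about C5-N2 (zero when flat) is about 0° in the transition structure. The potential mimics ωB97M-V/def2-TZVPD. The energies belong to the same three points. The scale is gas-phase electronic energy, from the first minimum. The step requires a climb of 6.1 kcal/mol to the saddle point. The path was followed from one initial conformer. The second minimum sits 2.8 kcal/mol above the first, and the step also carries 3.3 kcal/mol for the reverse step. The other chair lies beyond this step and was not computed.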